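Which bonds have to be made and broken in `C[N:3]=[C:9]=Nc1cc(F)cc(F)c1.C[C:5](=[O:8])[OH:4]>>C[NH:3]/[C:9](=N/c1cc(F)cc(F)c1)[O:8][C:5](C)=[O:4]`, and what stands at the reacting atoms?

Good question, and the drawing can answer it for us: N3-H4 and C9-O8 have to be made, and O4-H4 has to be broken. As drawn, from left to right, this step is an addition of a carboxylic acid to a carbodiimide over a ring of six, giving the O-acylisourea.

Let us take the molecules one at a time, beginning on the left. The carbodiimide `C[N:3]=[C:9]=Nc1cc(F)cc(F)c1` has C9 as its central carbon, with a double bond to N3 and another to a second nitrogen. C9 carries nothing besides these two nitrogens. N3 bears a methyl group. The second nitrogen bears a phenyl ring with two fluorine atoms, one at each position meta to that nitrogen.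

Now the partner. The carboxylic acid `C[C:5](=[O:8])[OH:4]` has C5 as its carboxyl carbon, and C5 bears a methyl group. Look closely at its two oxygens, as they are easy to mix up: O8 is the doubly bonded one, and O4 is the singly bonded one that holds H4.

On the right stands a single molecule, the O-acylisourea `C[NH:3]/[C:9](=N/c1cc(F)cc(F)c1)[O:8][C:5](C)=[O:4]`. H4 passes from O4 to N3, and N3 there bears the former H4, the methyl group and C9. N3-C9 drops to a single bond. C9 carries N3, O8 and the doubly bonded nitrogen with the phenyl ring. O8 links C9 to C5, and O8-C5 drops to a single bond. C5-O4 rises to a double bond, with O4 as the terminal oxygen on C5.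

One set of geometries, optimised at B3LYP-D3(BJ)/def2-SVP, serves both levels; electronic energies in the gas phase are used throughout; reaction energies are differences between the separate, relaxed molecules of the two sides.

From B3LYP-D3(BJ)/def2-SVP to B3LYP-D3(BJ)/def2-TZVP this step's reaction energy goes from -22.0 kcal/mol to -15.6 kcal/mol: a shift of +6.4 kcal/mol.

In this class, with 49 steps counted, the median shift is +6.5 kcal/mol, with eight of ten between +6.1 kcal/mol and +7.3 kcal/mol; among those counted, this step lies inside that span.

For a further step in this class, the reaction energy at B3LYP-D3(BJ)/def2-TZVP is estimated as the one at B3LYP-D3(BJ)/def2-SVP plus 6.5 kcal/mol, usually to within 0.8 kcal/mol, as far as that span reaches from the median; the margin tells how well the one level can stand in for the other in this class, not how accurate either is.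

On this step: -22.0 kcal/mol plus 6.5 kcal/mol gives -15.5 kcal/mol; the calculation at B3LYP-D3(BJ)/def2-TZVP has -15.6 kcal/mol; the difference, 0.1 kcal/mol, is inside the margin.

How often such an estimate holds was counted on some computed cases of the class; for further cases it may hold less often.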